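I take the step as drawn: `[CH2:1]([O:5][c:7]1[cH:2][c:8](ccc1[C@]1(C(=O)NC(N1)=O)C)OC)[CH:6]=[CH2:3]>>[O:5]=[C:7]1C(=CC=[C:8](OC)[C@H:2]1[CH2:3][CH:6]=[CH2:1])[C@@]1(NC(=O)NC1=O)C`. The forecaster thought of one concerted electron shift on seeing these structures. It pictured the array running from C1 through C6 and C3 to C2, then C7 and O5.

What happens here is a Claisen shift of an allyl aryl ether.

Now I read the drawing myself. O5 carries the allyl chain at C1. C2 is the ring carbon with a hydrogen, between C7 and C8. C8 bears the methoxy group. The hydantoin ring stands on the ring carbon next to C7. In the product, C3 is bonded to C2, and C2 is tetrahedral. O5 is a ketone oxygen on C7, C3-C6 has dropped to a single bond, and C1 ends a terminal alkene with C6. So C3-C2 forms and C1-O5 breaks.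

Next, the height. The forecaster reasoned that the main cost would be the lost aromatic ring. It also counted the cleavage of a carbon-oxygen bond that it mistook for a fairly strong one, though the allyl-oxygen bond of an allyl aryl ether is comparatively weak. It concluded that these two costs should set the barrier. The methoxy group should donate electron density onto C2 and lower the barrier slightly. The forecaster judged the hydantoin ring to be remote from the forming bond. In the gas phase, no polar stabilisation was expected.

Then the geometry. The forecaster thought the transition state should be nearly balanced. It reasoned that C1-O5 breaking would run slightly ahead of C3-C2 formation, because the step should be endothermic and the ring should lose its aromatic character.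

I turn to the numbers. Gas-phase electronic energy is meant, measured from the starting minimum. Both energies and geometries were obtained with OrbMol v2, which is a neural network potential. The calculation returns a 35.7 kcal/mol barrier. The blind guess of 35.5 kcal/mol for the barrier lies 0.2 kcal/mol under the calculated value. For the whole step I take a 2.4 kcal/mol reaction energy, from start to end of the path. The barrier is that of one initial conformer.

Now the bonds at the transition state. The Wiberg bond orders come from GFN2-xTB. The two drawn bonds come with a bond order of 0.34 for C3-C2 at the saddle and a bond order of 0.37 for C1-O5. Inside the ring, I note a bond order of 1.23 for C7-C2 and a bond order of 1.21 for C2-C8. On the oxygen side stands a bond order of 1.37 for O5-C7. In the allyl chain, I read a bond order of 1.44 for C6-C1 and a bond order of 1.49 for C3-C6.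

I commit to the lengths next, one bond at a time. The product has a C3-C2 length of 1.56 Å in the path's last minimum, and the saddle point has C3-C2 of length 2.17 Å in the transition state. The forecast of 2.30 Å for C3-C2 is 0.13 Å longer than the calculated value. The other bond remains. The reactant has C1-O5 measuring 1.43 Å at the reactant end of the path, and the saddle point has C1-O5 measuring 2.02 Å at the saddle. The guess of 2.22 Å for C1-O5 is 0.20 Å longer than the calculated value. The potential approximates ωB97M-V with def2-TZVPD. The energy of the saddle point was lowered by three tenths of a kcal/mol, to match DFT on similar steps.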